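`CC(C)OC(=O)N1CCC(CCC[C:4](c2ncco2)=[O:7])CC1.[IrH+:3]1<-2<-3<-4<-5(<-[c]6([c-]2(C)[c]3(C)[c]4(C)[c]65C)C)<-[NH:6](CC[O:5]1)C`

How high is the barrier when an iridium hydride meets this ketone? Start with the drawing, where C4 carries O7, an oxazole ring and a carbon chain ending in a piperidine ring, whose nitrogen holds an isopropyl carbamate: `CC(C)OC(=O)N1CCC(CCC[C:4](c2ncco2)=[O:7])CC1.[IrH+:3]1<-2<-3<-4<-5(<-[c]6([c-]2(C)[c]3(C)[c]4(C)[c]65C)C)<-[NH:6](CC[O:5]1)C>>CC(C)OC(=O)N1CCC(CCC[C@@H:4](c2ncco2)[OH:7])CC1.[Ir+:3]<-1<-2<-3<-45([N:6](C)CC[O:5]5)<-[c-]5(C)[c]4(C)[c]3(C)[c]2([c]15C)C`. What happens here is a transfer of two hydrogens, one from iridium and one from nitrogen, to a carbonyl group. On the metal you find the hydride H3, and you see that N6 holds H6 and a methyl group. In the starting complex Ir3 carries pentamethylcyclopentadienyl and an amino alkoxide. A neural network potential named OrbMol v2 yielded the energies and geometries. And the charge? The whole is neutral, as the charges drawn on the metal and on its ring cancel. Which bonds change? As drawn, C4-H3 and O7-H6 form, and Ir3-H3 and N6-H6 break. The two drawn molecules lie together as a single complex at the start and at the end.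

The forecaster was given the structures, the type of step, the method and a remark on the start, and no number. The forecaster reasoned that the methylated ring ligand and the anionic alkoxide arm pushed density onto iridium, which made H3 a good hydride donor. It took H6 to be acidified by the metal and able to hold O7 through a hydrogen bond in the starting complex, and it judged C4 more electrophilic than in an ordinary alkyl ketone, thanks to the electron-poor oxazole. The forecaster judged the remote chain with its carbamate a minor source of dispersion contacts, and it expected the oxazole to offer a stabilising stacking contact with only mild crowding against the ring ligand. The forecaster pictured an outer-sphere path, concerted but asynchronous, with the hydride moving first and the proton lagging behind. Starting from a hydrogen-bonded minimum, it settled on a modest barrier. It then weighed the metal-hydride and amine bonds lost against the new carbon-hydrogen and oxygen-hydrogen bonds, found them about even, and put the reaction slightly uphill, with a fairly early saddle point where the hydride had only begun to leave iridium.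

Now you can turn to the calculation. OrbMol v2 approximates ωB97M-V/def2-TZVPD, and a small network taught at that level on similar steps corrected its electronic energies. Here is the energy profile. The scale is gas-phase electronic energy, from the starting form. The step passes over a 14.8 kcal/mol barrier. The start is one located arrangement of the partners, in one conformer, which need not be the lowest. The guess of 8.0 kcal/mol for the barrier was 6.8 kcal/mol too low. The step ends 2.4 kcal/mol below its start, and on end minus start the forecaster said 2.0 kcal/mol, which is 4.4 kcal/mol too high. The same profile gives a barrier of 17.2 kcal/mol for the way back. Zero-point energy is not part of the electronic energies, while a hydrogen moves in this step.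

And the hydride? Ir3-H3 is 1.59 Å at the outset and 1.95 Å at the top, and the guess of 1.73 Å for Ir3-H3 at the transition state lay 0.22 Å too short. At the top C4-H3 is 1.22 Å, at the finish 1.10 Å, and for C4-H3 at the saddle the guess was 1.58 Å, 0.36 Å too long. At the top the angle Ir3-H3-C4 comes to 153°. What of the proton? N6-H6 is 1.02 Å at the outset and 1.10 Å at the top, and at the finish O7-H6 reads 0.98 Å. No length is given for O7-H6 in the transition structure, where the method is less certain. The angle N6-H6-O7 measures 166° at the top. At the transition state the hydride lies nearer to carbon than to the metal but still bridges both, and the proton is on the move. And the carbonyl group? O7-C4 is 1.21 Å at the outset, 1.32 Å at the top and 1.41 Å at the finish. What of the ligand around the metal? Ir3-N6 goes from 2.16 Å at the outset to 2.12 Å at the top and to 1.96 Å at the finish, and Ir3-O5 is 2.06 Å at the outset, 2.00 Å at the top and 1.97 Å at the finish. In the arrangement computed, the aromatic ring on C4 faces the ring ligand of Ir3. Only this one step of the cycle was calculated.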